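What does exchanging the dimethylcarbamoyl group of the aldehyde for a fluorine atom do to the barrier of this ring closure?

The dimethylcarbamoyl member is drawn as `FC(F)(F)[C:2]([CH:7]=[CH2:5])=[CH2:1].CN(C)C(=O)C[CH:9]=[O:8]>>CN(C)C(=O)C[C@H:9]1[CH2:5][CH:7]=[C:2](C(F)(F)F)[CH2:1][O:8]1`, and the fluoro member differs in its aldehyde, `[O:8]=[CH:9]CF`. In both members the diene carries a trifluoromethyl group on C2. The aldehyde carbon C9 carries a methylene group in both, and that methylene bears the dimethylcarbamoyl group in one member and the fluorine atom in the other. The change sits on the atom next to C9, and C9 is an atom that gains a bond. Two bonds form, C5-C9 and C1-O8, and a ring of six atoms closes. C9-O8, C1-C2 and C5-C7 drop to single bonds and C7-C2 rises to a double bond.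

The forecaster reasoned that a more electron-poor C9 would give a lower barrier. It reasoned that the fluorine atom would sharpen the electrophilic character of C9. The forecaster argued that the nitrogen lone pair would soften the pull of the amide carbonyl on C9. The larger group was expected to cost something near C7 and C2. The forecaster concluded that the fluoro member should have the lower barrier and guessed a size for the gap.

The setting, unless another is named: electronic energy, ωB97M-V/def2-TZVP//B3LYP-D3(BJ)/def2-SVP, the gas phase, with a barrier measured from the separated molecules. Each member's transition state is the endo one; the exo paths are not compared here. The blind forecast that the fluoro member would have the lower barrier holds: the barrier in electronic energy above the separated molecules at ωB97M-V/def2-TZVP//B3LYP-D3(BJ)/def2-SVP in the gas phase for the dimethylcarbamoyl member, 22.5 kcal/mol, is higher than that for the fluoro member, 20.6 kcal/mol. Now the size of the gap. The blind forecast of 1.5 kcal/mol for the gap by which the fluoro member would lie below the other, both barriers taken in electronic energy above the separated molecules at ωB97M-V/def2-TZVP//B3LYP-D3(BJ)/def2-SVP in the gas phase, came out 0.4 kcal/mol too small, which counts as a hit. Read from one member to the other, the barrier in electronic energy above the separated molecules at ωB97M-V/def2-TZVP//B3LYP-D3(BJ)/def2-SVP in the gas phase of the fluoro member lies 1.9 kcal/mol below that of the dimethylcarbamoyl member.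

Next come the two transition states. The bond orders are of Wiberg's kind, in the IAO basis, at B3LYP-D3(BJ)/def2-SVP. The varied group stands next to C9. The bonds to ask about are C5-C9, at C9 itself, and C1-O8, at the oxygen of the same aldehyde. The two members are about the same in the C5-C9 distance, the C1-O8 distance, the share of its change in bond order that C5-C9 has made and the share of its change in bond order that C1-O8 has made, all at the transition state. As for the place on the path, the transition state is central in both members. For the two sides of the step, the reaction energy in electronic energy between the separate, relaxed molecules of the two sides at ωB97M-V/def2-TZVP//B3LYP-D3(BJ)/def2-SVP in the gas phase for the dimethylcarbamoyl member, -31.7 kcal/mol, and that for the fluoro member, -32.2 kcal/mol, are about the same. Finally, the barrier in electronic energy above the separated molecules at B3LYP-D3(BJ)/def2-SVP in the gas phase for the fluoro member, 13.9 kcal/mol, is lower than that for the dimethylcarbamoyl member, 16.1 kcal/mol.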